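How far off was a forecast made from the structures alone for the barrier and the transition state of this azide and this alkene?

Let us begin with what the forecaster could see, and what it could not. It saw the drawn structures and the bonds that change, and it saw no number from the calculation. Here is the drawing it worked from: `N#Cc1cccc([N:6]=[N+:1]=[N-:9])c1.C/[CH:2]=[CH:8]/CC#N>>C[C@@H:2]1[N:9]=[N:1][N:6](c2cccc(C#N)c2)[C@H:8]1CC#N`. As drawn, from left to right, this step is a 1,3-dipolar cycloaddition of an azide to an alkene. Partner A is `N#Cc1cccc([N:6]=[N+:1]=[N-:9])c1`, which bears N1, N6 and N9, and partner B is `C/[CH:2]=[CH:8]/CC#N`, which bears C2 and C8.

Read the drawing slowly. In partner A the chain of three nitrogens runs from N6, which carries the benzene ring, through N1 to the terminal N9. The cyano group sits meta to that chain on the ring. In partner B the double bond joins C2, which carries a methyl group, to C8, which carries a cyanomethyl group. Two bonds form: N6-C8 and N9-C2. They close a ring of five atoms: N6, N1, N9, C2 and C8. Within that ring C8-C2 drops to a single bond, and N6-N1 drops to a single bond too.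

Now put yourself in the forecaster's place. The forecaster reasoned that nothing in partner B would activate the alkene strongly. It reasoned that the methyl group on C2 was only mildly donating and that the cyanomethyl group on C8 was only weakly withdrawing through one saturated carbon. The forecaster thought that the meta cyano group would give partner A little conjugative help. The forecaster expected a barrier of the kind an unactivated azide and alkene should have, counted from the complex of the two partners. The forecaster reasoned that N9 would seek C2 as the more electron-rich carbon, a premise that is probably mistaken, since the methyl and cyanomethyl groups should leave C8 the richer one. It expected the aryl group on N6 to leave N6-C8 the longer of the two forming bonds at the transition state. The forecaster judged that the transition state would be central, because the reaction should be modestly exothermic and the alkene should be only partly pyramidalized.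

Now for what the calculation supplies. What follows is electronic energy at ωB97M-V/def2-TZVP on geometries from B3LYP-D3(BJ)/def2-SVP in the gas phase, with each barrier counted from the complex of the two partners, wherever nothing else is named. The path runs in one stage.

Take the frontier orbitals of the two partners to begin with. Partner A brings the HOMO of partner A at -7.0 eV at B3LYP-D3(BJ)/def2-SVP and the LUMO of partner A at -2.0 eV at B3LYP-D3(BJ)/def2-SVP. Partner B brings the HOMO of partner B at -7.2 eV at B3LYP-D3(BJ)/def2-SVP and the LUMO of partner B at 0.1 eV at B3LYP-D3(BJ)/def2-SVP. The gap from the HOMO of partner B to the LUMO of partner A at B3LYP-D3(BJ)/def2-SVP, 5.2 eV, is smaller than the gap from the HOMO of partner A to the LUMO of partner B at B3LYP-D3(BJ)/def2-SVP, 7.0 eV.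

Over the full path the step comes out with a -23.8 kcal/mol reaction energy in electronic energy between the minima at the two ends of the path at ωB97M-V/def2-TZVP//B3LYP-D3(BJ)/def2-SVP in the gas phase.

What is the price of reaching the saddle point? Each partner has to bend out of its relaxed shape, and that cost is its distortion energy. The electronic distortion energy of partner B at B3LYP-D3(BJ)/def2-SVP in the gas phase, 9.8 kcal/mol, is smaller than that of partner A, 23.8 kcal/mol. Once bent, the two partners attract each other, with an electronic interaction energy of -21.0 kcal/mol between the two distorted partners at the transition state at B3LYP-D3(BJ)/def2-SVP in the gas phase. The 23.8 kcal/mol of electronic energy to distort partner A, the 9.8 kcal/mol of electronic energy to distort partner B and the electronic interaction energy of -21.0 kcal/mol between them add up to the barrier of 12.6 kcal/mol in electronic energy above the separated molecules at B3LYP-D3(BJ)/def2-SVP in the gas phase.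

For the climb from the complex of the two partners, the calculation arrives at a barrier that comes to 26.0 kcal/mol in electronic energy above the complex of the two partners at ωB97M-V/def2-TZVP//B3LYP-D3(BJ)/def2-SVP in the gas phase. The blind forecast of 21.0 kcal/mol for the barrier in electronic energy above the complex of the two partners at ωB97M-V/def2-TZVP//B3LYP-D3(BJ)/def2-SVP in the gas phase proved 5.0 kcal/mol too low.

Next comes the geometry of the forming ring, and it helps to start from where the new bonds end up. The ring of the product has N6-C8 measuring 1.46 Å at the product end of the path and N9-C2 measuring 1.48 Å. Step back to the saddle point, and the optimised structure has N6-C8 measuring 2.18 Å at the transition state. The forecast of 2.25 Å for N6-C8 proved 0.07 Å too long, which counts as a hit. The other forming bond shows N9-C2 measuring 2.08 Å. The forecast of 2.15 Å for N9-C2 proved 0.07 Å too long, which counts as a hit. N6-C8 at the transition state, 2.18 Å, is longer than N9-C2, 2.08 Å.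

Now a second measure of the same structure. By bond order is meant the Wiberg bond order in the IAO basis, by charge the IAO charge, at B3LYP-D3(BJ)/def2-SVP. The forming bonds carry an N6-C8 bond order of 0.31 at the transition state and an N9-C2 bond order of 0.39. The bonds within the two partners carry an N6-N1 bond order of 1.36, a C8-C2 bond order of 1.49 and an N1-N9 bond order of 2.09. N6-C8 stands at 32% of its change in bond order, and N9-C2 stands at 40% of its change in bond order. The pair shows a synchronicity of 0.89 at the transition state. The two forming bonds have made 36% of their change in bond order on average at the transition state. The blind forecast that the transition state would be central does not hold: the transition state is early.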